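We begin at the reactant end of the path, before any bond has started to change, with the reaction as drawn: `O=[c:5]1[o:9][c:3](-c2cccc(-c3ccc(Cl)cc3)c2)[n:7][s:1]1>>O=[C:5]=[O:9].Clc1ccc(-c2cccc([C:3]#[N+:7][S-:1])c2)cc1`. The step drawn here, read from left to right, is a loss of carbon dioxide from a 1,3,4-oxathiazol-2-one to a nitrile sulfide.

On the left of the arrow stands one molecule, `O=[c:5]1[o:9][c:3](-c2cccc(-c3ccc(Cl)cc3)c2)[n:7][s:1]1`, with no reagent to keep track of. Its five-membered ring runs S1, C5, O9, C3, N7 and back to S1. Walk round it atom by atom. C5 is a carbonyl carbon: it holds a doubly bonded oxygen outside the ring, and its ring neighbours are S1 and O9. C3 is joined to O9 and N7 and carries the one substituent of the ring. That substituent is a benzene ring bonded directly to C3. At the meta position of this benzene ring stands a second benzene ring, and that one has a chlorine para to the link between the two rings. N7 and S1 carry no groups at all: N7 has C3 and S1 as its neighbours, and S1 has N7 and C5.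

On the right stand two molecules, carbon dioxide, `O=[C:5]=[O:9]`, and the nitrile sulfide, `[S-:1][N+:7]#[C:3]c1cccc(-c2ccc(Cl)cc2)c1`. Now the bookkeeping, as for any reaction scheme. Two bonds break and none forms. C3-O9 breaks, and S1-C5 breaks. Those two cuts divide the ring into two fragments. One fragment is C5 with O9 and the carbonyl oxygen, and it leaves as carbon dioxide. In it, C5-O9 rises to a double bond. The other fragment is the chain of C3, N7 and S1, with the nitrogen and the sulfur still joined and the aryl group still on C3. C3-N7, drawn as a double bond in the ring, is drawn as a triple bond in the product. The reactant is drawn with no formal charges, whereas the nitrile sulfide has a plus on N7 and a minus on S1. In the product, C3 has two neighbours, N7 and the benzene carbon, and S1 has N7 as its one neighbour. The two benzene rings and the chlorine are drawn alike on both sides of the arrow.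

A bond's progress is the share made of its change in Wiberg bond order from end to end of the path; the energies, electronic, in the gas phase, at B3LYP-D3(BJ)/def2-SVP, count from the minimum at the reactant end of the path. The step has a barrier of 33.8 kcal/mol and a reaction energy of +8.4 kcal/mol. The saddle point has C3-O9 at 2.05 Å (bond order 0.27) and S1-C5 at 2.19 Å (bond order 0.53). There the two breaking bonds have come 62% of their way on the mean; in its class, 44 steps computed alike, the median is 62% and eight of ten lie between 61% and 63%: this step lies at that median. These steps split at their median reaction energy, +8.6 kcal/mol: the less uphill half has its saddle points at a median of 62%, the other half at 62%: in this class the two halves do not part clearly; this step is of the less uphill half. Its class beside two others computed alike, in the order of their median reaction energies; each gives that median and the median of how far the bonds have come at the saddle points: a 1,3-dipolar cycloaddition of an azomethine ylide to an alkene, 258 steps: -43.0 kcal/mol, 27%; a ring closure of an alpha-diazoimine to a 1,2,3-triazole, 54 steps: -22.4 kcal/mol, 20%; this step's class, 44 steps: +8.6 kcal/mol, 62%. In 100 of every 100 steps of this step's class the bond that stands in C3-O9's place is further along at the saddle point than the one in S1-C5's, in 0 the other way round; in 0 the two are level or no call can be made; in this step C3-O9 is the further along. With the geometries unchanged, a better level, ωB97M-V/def2-TZVP, gives this step a barrier of 41.3 kcal/mol. For steps of this kind ωB97M-V/def2-TZVP puts the reaction energy about 9 kcal/mol higher than B3LYP-D3(BJ)/def2-SVP does, which would make it about +17 kcal/mol for this step. At ωB97M-V/def2-TZVP the median reaction energy for this step's class would be about +18 kcal/mol in place of +8.6 kcal/mol. At ωB97M-V/def2-TZVP the median reaction energy for the 1,3-dipolar cycloaddition of an azomethine ylide to an alkene would be about -52 kcal/mol in place of -43.0 kcal/mol.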